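How high is the barrier of this step, and what exactly does that number mean?

Let us start from the structures as drawn: `C[N:5]=[N+:2]=[N-:1].C[C:8]#[C:3]c1ccc(C#N)cc1>>C[n:5]1[n:2][n:1][c:8](C)[c:3]1-c1ccc(C#N)cc1`. On the azide, N5 carries a methyl group and N1 is the bare terminal nitrogen, with N2 between them. On the alkyne, C8 carries a methyl group and C3 carries a benzene ring with a cyano group opposite the alkyne. As drawn, from left to right, this step is a 1,3-dipolar cycloaddition of an azide to an alkyne. Two bonds form, N5-C3 and N1-C8. The product is a five-membered ring with three nitrogens in a row.

The forecaster reasoned that both partners were closed-shell and that the alkyne lacked a strongly polarizing group. It reasoned that the methyl group and the ring would shield the two alkyne carbons. The forecaster expected the cyano-bearing ring to draw density from C3 and help N1 engage. It also expected a cost from partly breaking the conjugation of the ring with the triple bond. Bringing the ring close to the methyl group on N5 should add a further cost. The forecaster argued that the step would trade pi bonding for two new bonds and a delocalized ring. It expected the product to lie below the complex of the two partners, with some lost conjugation trimming the gain.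

Before any figure, one convention: energies are given in electronic energy at ωB97M-V/def2-TZVP//B3LYP-D3(BJ)/def2-SVP in the gas phase, unless something else is named, and a barrier is counted from the complex of the two partners. With that settled, the calculation gives a barrier of 24.9 kcal/mol in electronic energy above the complex of the two partners at ωB97M-V/def2-TZVP//B3LYP-D3(BJ)/def2-SVP in the gas phase. The blind forecast of 28.0 kcal/mol for the barrier in electronic energy above the complex of the two partners at ωB97M-V/def2-TZVP//B3LYP-D3(BJ)/def2-SVP in the gas phase came out 3.1 kcal/mol too high.

That is the bare electronic figure, and other kinds of energy stand beside it. Zero-point energy is the vibrational energy that a molecule keeps even at absolute zero. Including that term, the saddle point has a barrier of 24.8 kcal/mol in electronic energy with zero-point energy above the complex of the two partners at ωB97M-V/def2-TZVP//B3LYP-D3(BJ)/def2-SVP in the gas phase. Enthalpy comes next, with a barrier of 23.8 kcal/mol in enthalpy above the complex of the two partners at ωB97M-V/def2-TZVP//B3LYP-D3(BJ)/def2-SVP in the gas phase. For free energy, the harmonic treatment yields a barrier of 27.4 kcal/mol in free energy (harmonic, 1 atm) above the complex of the two partners at ωB97M-V/def2-TZVP//B3LYP-D3(BJ)/def2-SVP in the gas phase. Handling the low modes after Grimme yields a barrier of 26.3 kcal/mol in free energy (low modes after Grimme, 1 atm) above the complex of the two partners at ωB97M-V/def2-TZVP//B3LYP-D3(BJ)/def2-SVP in the gas phase. Turning to the other standard state, the harmonic treatment comes to a barrier of 27.4 kcal/mol in free energy (harmonic, 1 M) above the complex of the two partners at ωB97M-V/def2-TZVP//B3LYP-D3(BJ)/def2-SVP in the gas phase. The Grimme treatment there comes to a barrier of 26.3 kcal/mol in free energy (low modes after Grimme, 1 M) above the complex of the two partners at ωB97M-V/def2-TZVP//B3LYP-D3(BJ)/def2-SVP in the gas phase.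

Next comes the level of theory, on unchanged geometries. With the saddle point and the minima on both sides kept as optimised at B3LYP-D3(BJ)/def2-SVP, the barrier in electronic energy above the complex of the two partners in the gas phase comes to 21.6 kcal/mol at B3LYP-D3(BJ)/def2-SVP, 22.7 kcal/mol at B3LYP/6-31G(d), 20.9 kcal/mol at PBE0-D3(BJ)/def2-SVP, 24.9 kcal/mol at ωB97X-D/def2-SVP and 24.9 kcal/mol at ωB97M-V/def2-TZVP. Set against the level of the geometries, the shifts read one by one. First, in electronic energy in the gas phase, the change from B3LYP-D3(BJ)/def2-SVP to B3LYP/6-31G(d)//B3LYP-D3(BJ)/def2-SVP raises the barrier, counted from the complex of the two partners, by 1.1 kcal/mol. Then, in electronic energy in the gas phase, the change from B3LYP-D3(BJ)/def2-SVP to PBE0-D3(BJ)/def2-SVP//B3LYP-D3(BJ)/def2-SVP moves the barrier, counted from the complex of the two partners, by 0.7 kcal/mol, which counts as about the same. And in electronic energy in the gas phase, the change from B3LYP-D3(BJ)/def2-SVP to ωB97X-D/def2-SVP//B3LYP-D3(BJ)/def2-SVP raises the barrier, counted from the complex of the two partners, by 3.3 kcal/mol.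

Where does the step lead? The geometry's own level yields a reaction energy of -64.2 kcal/mol in electronic energy between the minima at the two ends of the path at B3LYP-D3(BJ)/def2-SVP in the gas phase. The calculation arrives at a reaction energy of -67.5 kcal/mol in electronic energy between the minima at the two ends of the path at ωB97M-V/def2-TZVP//B3LYP-D3(BJ)/def2-SVP in the gas phase. The blind forecast of -60.0 kcal/mol for the reaction energy in electronic energy between the minima at the two ends of the path at ωB97M-V/def2-TZVP//B3LYP-D3(BJ)/def2-SVP in the gas phase came out 7.5 kcal/mol too high.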